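Look at the ring before anything else. In the reactant `C[N:6]1[C:3](O)=[N+:1]=[C-:5][NH:9]1` five atoms close a cycle: N6, C3, N1, C5 and N9, with N9 joined back to N6. N6 carries a methyl group, C3 carries a hydroxyl group, N9 carries a hydrogen. N1 is drawn with a positive formal charge and C5 with a negative one. These same five atoms are the reacting atoms, and at the transition state they form a ring of five.

Now look at the product, `C/[N:6]=[C:3](\O)[N:1]=[C:5]=[NH:9]`. Is there still a ring? There is an open chain, running N6, C3, N1, C5, N9. So exactly one bond breaks as drawn, and it is N6-N9, the link between the two neighbouring nitrogen atoms. No bond forms. The other ring bonds stay in place and share out their bond orders anew. As drawn, C3-N6 rises to a double bond, C3-N1 drops to a single bond, and N9-C5 rises to a double bond. The formal charges on N1 and C5 are gone in the open chain.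

That leaves you with questions which the drawings do not answer. How long is N6-N9 at different places along the way, and how much bond order does it keep there? Where on the path does the transition state lie? Do the four bonds change in one go or in separate stages? And how high is the barrier?

Two conventions come before the walk. On bonding, the bond orders are of Wiberg's kind, in the IAO basis. On energies, the level is B3LYP-D3(BJ)/def2-SVP in the gas phase and the energies are given in electronic energy, unless something else is named; a barrier is counted from the minimum at the reactant end of the path.

Start at the reactant end and keep your eye on the nitrogen-nitrogen link. 1% into the stretch of the path in which the bonds change, the electronic energy at B3LYP-D3(BJ)/def2-SVP in the gas phase stands at 2.8 kcal/mol above the minimum at the reactant end of the path; N6-N9 is 1.46 Å long (bond order 0.94).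

Where does the top of the path come? In the calculation, the transition state comes at 38% of the stretch of the path in which the bonds change. Take a look at the molecule at that place: 38% into the stretch of the path in which the bonds change, the electronic energy at B3LYP-D3(BJ)/def2-SVP in the gas phase stands at 11.8 kcal/mol above the minimum at the reactant end of the path; N6-N9 is 1.81 Å long (bond order 0.53). And how does that compare with the progress of the breaking bond itself? You can read it directly, as N6-N9 reaches half of its change at 40% of the stretch of the path in which the bonds change. On the character of the saddle point, judged by how far the bond changes have come, the transition state is central.

What about the sequence of the four bond changes? Here the answer is brief: along the path the bonds change in one stage.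

Now the height. The path's own top corresponds to a barrier in electronic energy above the minimum at the reactant end of the path at B3LYP-D3(BJ)/def2-SVP in the gas phase that comes to 11.8 kcal/mol. A second energy evaluation on the same geometries yields a barrier in electronic energy above the minimum at the reactant end of the path at ωB97M-V/def2-TZVP//B3LYP-D3(BJ)/def2-SVP in the gas phase that comes to 17.2 kcal/mol.

Finally, walk on past the top toward the open chain and check once again what separates N6 from N9. 94% into the stretch of the path in which the bonds change, the electronic energy at B3LYP-D3(BJ)/def2-SVP in the gas phase stands at 3.5 kcal/mol below the minimum at the reactant end of the path; N6-N9 is 2.31 Å long (bond order 0.09).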